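I begin at the reactant end of the path, with the structures and nothing else. Here is the step as drawn: `C1COC([C@H:6]2[CH:8]=[N:2][CH2:3]2)O1>>C1COC(/[CH:6]=[CH:8]\[N:2]=[CH2:3])O1`. On the left I see a four-membered ring with one nitrogen in it. A second ring hangs off that one, five-membered, with two oxygens in it. I read the small ring by its labels. C6 carries the oxygen-bearing ring and is bonded to C8 and to C3. C8 is joined to N2 by a double bond. N2 is joined to C3 by a single bond. C3 is bonded to C6, and that closes the small ring.

On the right the small ring is gone. I see an open chain that runs C6, C8, N2, C3. It holds two double bonds, C6-C8 and N2-C3, with C8-N2 single between them. The hydrogens stay where they are: C3 keeps two, C6 and C8 keep one each. The oxygen-bearing ring stays as it was, on C6.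

Now I list the changes, bond by bond. C6-C3 breaks. C6-C8 rises to a double bond. N2-C3 rises to a double bond. C8-N2 drops to a single bond. One bond breaks, and none forms.

As drawn, from left to right, this step is a four-electron ring opening of a 1-azetine.

I write down what is open. Where on the path does the transition state lie? How high is it? And what energy separates the two ends of the path?

Energies are given in electronic energy at B3LYP-D3(BJ)/def2-SVP in the gas phase, unless something else is named, and a barrier is counted from the minimum at the reactant end of the path. The charges are IAO charges and the bond orders are of Wiberg's kind, in the IAO basis.

I put my eye on C6-C3, the one bond that breaks. At 6% of the stretch of the path in which the bonds change the electronic energy at B3LYP-D3(BJ)/def2-SVP in the gas phase is 14.1 kcal/mol above the minimum at the reactant end of the path, with C6-C3 at 1.75 Å (bond order 0.91).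

Where does the transition state lie? The transition state comes at 46% of the stretch of the path in which the bonds change. Judged by how far the bond changes have come, the transition state is central.

How high is that saddle point? The calculation arrives at a barrier of 35.0 kcal/mol in electronic energy above the minimum at the reactant end of the path at B3LYP-D3(BJ)/def2-SVP in the gas phase. Beside it stands a barrier of 37.7 kcal/mol in electronic energy above the minimum at the reactant end of the path at ωB97M-V/def2-TZVP//B3LYP-D3(BJ)/def2-SVP in the gas phase.

In how many stages do the bonds change? Along the path the bonds change in one stage.

And where does C6-C3 stand in its own change? C6-C3 reaches half of its change at 49% of the stretch of the path in which the bonds change.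

I return to C6-C3, on the other side of the transition state. At 94% of the stretch of the path in which the bonds change the electronic energy at B3LYP-D3(BJ)/def2-SVP in the gas phase is 12.9 kcal/mol above the minimum at the reactant end of the path, with C6-C3 at 2.52 Å (bond order 0.13). At 94% of that stretch the path is not yet at its end: the energy there lies 18.7 kcal/mol above the minimum at the product end of the path. The step has a -5.8 kcal/mol reaction energy in electronic energy between the minima at the two ends of the path at B3LYP-D3(BJ)/def2-SVP in the gas phase.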